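The reactant `Cn1cn[cH:3][cH:8]1` is a five-membered ring with two nitrogen atoms and three carbon atoms. One nitrogen carries a methyl group. C8 is bonded to that methylated nitrogen, bears one hydrogen of its own, and is the ring neighbour of C3. C3 is bonded to the other nitrogen, which has no substituent, and carries H3.

Which bonds must change to reach `CN1C=[N+]=[C-:3][CH2:8]1`? C3-H3 breaks and C8-H3 forms. H3 moves from one ring carbon to the adjacent one, so the reacting atoms C3, H3 and C8 make a ring of three atoms at the transition state. In the product as drawn, C8 holds two hydrogens, C3 holds none and carries a formal negative charge, and the nitrogen beside it carries a formal positive charge.

What would one expect from these structures alone? The forecaster reasoned that the ring's cyclic conjugation would be given up and that C3 would end as a costly divalent carbon. It thought that the neighbouring nitrogen lone pair would rescue this carbon only in part. The forecaster expected the return of H3 from the product side to cost almost nothing, so that the forward barrier should lie a little above the energy of the product. Since the step was thought to be so demanding, the transition state should lie close to the product. The forecaster pictured H3 bridging the two carbons through a single saddle, so it expected neither bond to lead and the path to run smoothly with no pause in between.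

Two conventions are needed to follow the path. For everything on the bonds, charges are IAO charges and bond orders are Wiberg bond orders in the IAO basis. For the energies, what follows is electronic energy at B3LYP-D3(BJ)/def2-SVP in the gas phase wherever nothing else is named, with each barrier counted from the minimum at the reactant end of the path.

Where does H3 stand near the start of the stretch in question? In the calculation, 4% into the stretch of the path in which the bonds change, the electronic energy at B3LYP-D3(BJ)/def2-SVP in the gas phase stands at 50.6 kcal/mol above the minimum at the reactant end of the path; C8-H3 is 1.74 Å long (bond order 0.06), C3-H3 is 1.14 Å long (0.89).

The next thing to look at is the other end of that stretch, with the same two distances from H3 to its carbon partners. There, 94% into that stretch the energy stands at 75.6 kcal/mol; C8-H3 is 1.12 Å long (bond order 0.85), C3-H3 is 1.86 Å long (0.07).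

Where between these two points does the top lie? By the calculation, the transition state comes at 53% of the stretch of the path in which the bonds change. On this question of position, the blind forecast that the transition state would be late holds: judged by how far the bond changes have come, the transition state is late.

How high is the top? The calculation gives a barrier of 82.8 kcal/mol in electronic energy above the minimum at the reactant end of the path at B3LYP-D3(BJ)/def2-SVP in the gas phase. At this level, judged by the drop from the top to the product side, the return of H3 costs more than the forecaster expected. On the same geometries the second level gives a barrier of 78.6 kcal/mol in electronic energy above the minimum at the reactant end of the path at ωB97M-V/def2-TZVP//B3LYP-D3(BJ)/def2-SVP in the gas phase. As for the height, the blind forecast of 75.0 kcal/mol for the barrier in electronic energy above the minimum at the reactant end of the path at B3LYP-D3(BJ)/def2-SVP in the gas phase came out 7.8 kcal/mol too low.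

How do the two bonds to H3 share the path? The calculation finds that C3-H3 reaches half of its change at 44% of the stretch of the path in which the bonds change, and that C8-H3 reaches half of its change at 47% of that stretch. On the sequence, the blind forecast that the two bonds would change together along the path is left without a verdict here.

Does the path pause anywhere between its two ends? On its shape, the forecast that the path would run in one stage holds: the path runs in one stage.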